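Notes to self, starting from the drawing: `Fc1c(F)c(F)c([C:1]#[N+:9][CH2-:2])c(F)c1F.[CH2:8]=[O:6]>>Fc1c(F)c(F)c([C:1]2=[N:9][CH2:2][O:6][CH2:8]2)c(F)c1F`

C1 carries the pentafluorophenyl ring and has N9 as its other neighbour. N9 holds the formal positive charge. C2 is the methylene end on the far side of N9, with two hydrogens and the formal negative charge, and nothing else is attached to it. All five free ring positions of the aryl group bear fluorine, so both positions next to the ring carbon attached to C1 carry fluorine. The other molecule is as small as a carbonyl partner gets: C8 has two hydrogens and a double bond to O6, and O6 has C8 as its sole neighbour.

As drawn, from left to right, this step is a 1,3-dipolar cycloaddition of a nitrile ylide to a carbonyl group.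

Two bonds form, C1-C8 and C2-O6. C8-O6 drops to a single bond. The product as drawn has a double bond between C1 and N9, and the aryl group stays on C1. Going round the new ring from C1, the atoms run N9, C2, O6, C8, and back to C1. That drawn ring is five-membered, with one nitrogen and one oxygen in it.

Conventions for these notes come next. Unless the sentence names something else, read every energy as electronic energy at B3LYP-D3(BJ)/def2-SVP in the gas phase and every barrier as measured from the complex of the two partners. Also, bond orders are Wiberg bond orders in the IAO basis.

How far apart do C1 and C8, and C2 and O6, stand partway along?

Once 26% of the stretch of the path in which the bonds change lies behind, the electronic energy at B3LYP-D3(BJ)/def2-SVP in the gas phase has come to 2.0 kcal/mol above the complex of the two partners; C1-C8 measures 2.22 Å (bond order 0.29), C2-O6 measures 2.52 Å (0.12).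

How high is the barrier for this pair of molecules?

The calculation gives a 2.4 kcal/mol barrier at B3LYP-D3(BJ)/def2-SVP in the gas phase, in electronic energy, above the complex of the two partners, and beside it stands a 2.6 kcal/mol barrier at ωB97M-V/def2-TZVP//B3LYP-D3(BJ)/def2-SVP in the gas phase, in electronic energy, above the complex of the two partners.

Where does the transition state lie?

The transition state lies at 36% of the stretch of the path in which the bonds change.

And how far have C1-C8 and C2-O6 come there in bond order?

At the transition state the two forming bonds stand, on average, at 23% of their change in bond order; under 40% counts as early and over 60% as late, so it is early; the per cent of the stretch measures something else, the place on the way. The path has a single stage.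

Where do the same two pairs, C1 with C8 and C2 with O6, stand towards the close of the stretch?

Once 96% of the stretch of the path in which the bonds change lies behind, the electronic energy at B3LYP-D3(BJ)/def2-SVP in the gas phase has come to 40.2 kcal/mol below the complex of the two partners; C1-C8 measures 1.60 Å (bond order 0.95), C2-O6 measures 1.61 Å (0.84).

At 96% of that stretch the path is not yet at its end: the energy there lies 11.7 kcal/mol above the minimum at the product end of the path. The step as a whole comes to a -51.9 kcal/mol reaction energy at B3LYP-D3(BJ)/def2-SVP in the gas phase, in electronic energy, between the minima at the two ends of the path. This step's reaction energy is better taken from ωB97M-V/def2-TZVP, which on the same geometries gives -59.3 kcal/mol.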